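`CC(=O)N(C)[C:5]1=[CH:4][CH:9]=[CH:6][C@@:3]1(C)[CH:1]=O>>CC(=O)N(C)[C:5]1=[C:3](C)[C@H:6]([CH:1]=O)[CH:9]=[CH:4]1`

`C[C@@:3]1([CH:1]=O)[CH:6]=[CH:9][CH:4]=[C:5]1Cl>>C[C:3]1=[C:5](Cl)[CH:4]=[CH:9][C@H:6]1[CH:1]=O`

Read from left to right, both reactions drawn here are of one class: each is a [1,5]-sigmatropic shift of an acyl group around a cyclopentadiene ring.

The two structures differ at one position: the acetyl(methyl)amino member carries an acetyl(methyl)amino group on C5, where the chloro member carries a chlorine atom. The rest of the drawing is shared. Each reactant has a five-membered carbocycle, running C3, C5, C4, C9, C6 and back to C3, with double bonds at C4-C5 and C6-C9. C3 is the saturated ring atom; it bears a methyl group and a formyl group, whose carbon is C1. In both members, C1-C6 forms and C1-C3 breaks. In the same step, C3-C5 rises to a double bond and C9-C4 rises to a double bond, while C6-C9 drops to a single bond and C4-C5 drops to a single bond. The varied group stands on C5, an atom that neither gains nor loses a bond to another atom. C5 is next to C3, the atom that gives up the formyl group, and it is bonded to neither C1 nor C6. In each product, C6 is the saturated ring atom, bearing a hydrogen and the formyl group; C3 keeps its methyl group and C5 keeps its varied group, the two joined by a double bond.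

For either member a barrier is the height above the reactant at its lowest located minimum; every barrier below is an electronic energy at B3LYP-D3(BJ)/def2-SVP; no structure is optimised anew in the solvent model: the geometries are the gas-phase ones; at 1.0 kcal/mol or less a gap counts as too close to call.

The acetyl(methyl)amino member's barrier stands at 14.5 kcal/mol and the chloro member's at 14.0 kcal/mol in the gas phase; at 0.5 kcal/mol apart the two are too close to call.

The barriers in a conductor-like polarizable continuum model of acetonitrile are 16.2 kcal/mol for the acetyl(methyl)amino member and 14.3 kcal/mol for the chloro member: the two lie 1.9 kcal/mol apart, and the chloro member has the lower barrier.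

The change from the gas phase to the conductor-like model of acetonitrile moves the acetyl(methyl)amino member's barrier by +1.7 kcal/mol and the chloro member's by +0.3 kcal/mol: the gap (the chloro member's barrier less the acetyl(methyl)amino member's) goes from -0.5 kcal/mol to -1.9 kcal/mol and so moves by 1.4 kcal/mol.

Across 119 counted pairs of 98 reactions in this class, a single barrier moves by a median of 0.4 kcal/mol, the gap of a pair by a median of 0.3 kcal/mol, signs left aside; eight of ten gaps stay within 0.7 kcal/mol; the order that is called in the gas phase, in 33 pairs, stands in the conductor-like model of acetonitrile in 28, is turned round in none and is too close to call in 5; this pair is among those counted.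

Should a further pair of this class come up, the gap in the gas phase carries over to the conductor-like model of acetonitrile as it is, within 0.7 kcal/mol in eight cases of ten; a barrier by itself moves by 0.4 kcal/mol in the median, more than a gap (0.3 kcal/mol) but less than twice as far; these numbers are on the change of medium alone, not on how true the continuum model is.

This pair's gap moves by 1.4 kcal/mol, beyond the allowance of 0.7 kcal/mol; too close to call in the gas phase, the pair's order is called in the conductor-like model of acetonitrile: the chloro member has the lower barrier.

How often such an estimate holds was counted on some computed cases of the class; for further cases it may hold less often.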